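`CO[C:8](=O)[CH-:1][N+:7](C)(C)[CH2:4][C:3](F)=[CH2:5]`

Let us begin with the bonds that have to change, C1-C5 and C4-N7, in the step on the board: `CO[C:8](=O)[CH-:1][N+:7](C)(C)[CH2:4][C:3](F)=[CH2:5]>>CO[C:8](=O)[C@H:1]([CH2:5][C:3](F)=[CH2:4])[N:7](C)C`. C1-C5 forms and C4-N7 breaks. On the left of the arrow, C1 carries the formal negative charge and is bonded to the ester carbon C8 and to the positively charged nitrogen N7. N7 also holds two methyl groups and the allylic carbon C4. C3 bears the fluorine, and C5 is the methylene end of the double bond. On the right of the arrow, both formal charges are gone, and C1 is bonded to a neutral N7 and to C5. C3-C4 rises to a double bond, and C5-C3 drops to a single bond. The fluorine stays on C3.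

As drawn, from left to right, this step is a [2,3]-sigmatropic rearrangement of an allylic sulfonium or ammonium ylide.

We use one set of structures throughout: the saddle point and the minima on both sides are optimised at B3LYP-D3(BJ)/def2-SVP in the gas phase, and every other level is a single point on those geometries. So what do we ask? How high is the barrier at the geometry's own level, what do the other levels give, and how far does each lie from the first number? And what reaction energy belongs to each level?

Energies are given in electronic energy at B3LYP-D3(BJ)/def2-SVP in the gas phase, unless something else is named, and a barrier is counted from the reactant at its lowest located minimum.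

We start from the geometry's own level, where the step has a barrier in electronic energy above the reactant at its lowest located minimum at B3LYP-D3(BJ)/def2-SVP in the gas phase that comes to 10.5 kcal/mol. The first single point brings a barrier in electronic energy above the reactant at its lowest located minimum at B3LYP/6-31G(d)//B3LYP-D3(BJ)/def2-SVP in the gas phase that comes to 10.5 kcal/mol. The second one, on the same structures, brings a barrier in electronic energy above the reactant at its lowest located minimum at PBE0-D3(BJ)/def2-SVP//B3LYP-D3(BJ)/def2-SVP in the gas phase that comes to 12.8 kcal/mol. The third returns a barrier in electronic energy above the reactant at its lowest located minimum at M06-2X/def2-TZVP//B3LYP-D3(BJ)/def2-SVP in the gas phase that comes to 16.3 kcal/mol.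

Now we turn to the two ends of the path. For the geometry's own level, we write down a reaction energy of -38.8 kcal/mol in electronic energy between the separate, relaxed molecules of the two sides at B3LYP-D3(BJ)/def2-SVP in the gas phase. The first single point has a reaction energy of -40.9 kcal/mol in electronic energy between the separate, relaxed molecules of the two sides at B3LYP/6-31G(d)//B3LYP-D3(BJ)/def2-SVP in the gas phase. Next on the board goes a reaction energy of -39.9 kcal/mol in electronic energy between the separate, relaxed molecules of the two sides at PBE0-D3(BJ)/def2-SVP//B3LYP-D3(BJ)/def2-SVP in the gas phase. The third entry is a reaction energy of -36.3 kcal/mol in electronic energy between the separate, relaxed molecules of the two sides at M06-2X/def2-TZVP//B3LYP-D3(BJ)/def2-SVP in the gas phase.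

Back to the barrier, then, with each level set beside the geometry's own, in the same order. Going from B3LYP-D3(BJ)/def2-SVP to B3LYP/6-31G(d)//B3LYP-D3(BJ)/def2-SVP, in electronic energy in the gas phase, moves the barrier, counted from the reactant at its lowest located minimum, by 0.0 kcal/mol, which counts as about the same. Next, going from B3LYP-D3(BJ)/def2-SVP to PBE0-D3(BJ)/def2-SVP//B3LYP-D3(BJ)/def2-SVP, in electronic energy in the gas phase, raises the barrier, counted from the reactant at its lowest located minimum, by 2.3 kcal/mol. Finally, going from B3LYP-D3(BJ)/def2-SVP to M06-2X/def2-TZVP//B3LYP-D3(BJ)/def2-SVP, in electronic energy in the gas phase, raises the barrier, counted from the reactant at its lowest located minimum, by 5.8 kcal/mol.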